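Bonds to make in `[N-:3]=[N+:2]=[O:6].CC(=O)[C:9]#[C:4]C(C)(C)C>>CC(=O)[c:9]1[o:6][n:2][n:3][c:4]1C(C)(C)C`: O6-C9 and N3-C4. On the other side of the ledger stand the double bonds O6-N2 and N2-N3 and the triple bond C9-C4 of the left side, each a ring bond on the right.

The step drawn here, read from left to right, is a 1,3-dipolar cycloaddition of nitrous oxide to an alkyne.

No atom pair loses its link outright. Left side, molecule one: nitrous oxide, an open chain of three atoms, with N3 at one end carrying a formal minus charge, N2 in the middle carrying a formal plus charge, and O6 at the other end. Left side, molecule two: an alkyne with a ketone attached. C9 carries the acetyl group through its carbonyl carbon, and C4 carries the tert-butyl group. Neither alkyne carbon bears a hydrogen. Right side: one neutral molecule, a five-membered ring running O6, N2, N3, C4, C9 and back to O6, with the formal charges gone. O6 now has N2 and C9 as neighbours, and N3 has N2 and C4. The acetyl group stands on C9, right next to the ring oxygen. The tert-butyl group stands on C4, right next to N3, and the two substituted ring carbons are bonded to each other.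

Electronic energies in the gas phase are used throughout; by reaction energy is meant the difference between the separate, relaxed molecules of the two sides; the geometries come from B3LYP-D3(BJ)/def2-SVP and stay the same at both levels. The reaction energy of this step is -39.0 kcal/mol at B3LYP/def2-SVP, -45.6 kcal/mol at B3LYP-D3(BJ)/def2-SVP: the reaction energy shifts by -6.6 kcal/mol. Over 56 counted steps of this class, the shift has a median of -5.3 kcal/mol, eight of ten from -6.6 kcal/mol to -4.1 kcal/mol; among those counted, this step lies at the lower end of that span. For a further step in this class, the class's rule gives that step's reaction energy at B3LYP-D3(BJ)/def2-SVP as the one at B3LYP/def2-SVP less 5.3 kcal/mol, with a margin of 1.3 kcal/mol (how far that span reaches from its median); the margin is on the shift between the two levels alone, not on how accurate either level is. On this step: -39.0 kcal/mol less 5.3 kcal/mol gives -44.3 kcal/mol; the value computed at B3LYP-D3(BJ)/def2-SVP is -45.6 kcal/mol, 1.3 kcal/mol away, inside the margin.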